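`O=[C:1]=[CH:2]F.CC(C)(C)[CH:6]=[O:9]>>CC(C)(C)[C@@H:6]1[C@H:2](F)[C:1](=O)[O:9]1`

`O=[C:1]=[CH:2]Br.CC(C)(C)[CH:6]=[O:9]>>CC(C)(C)[C@@H:6]1[C@H:2](Br)[C:1](=O)[O:9]1`

Read from left to right, both reactions drawn here are of one class: each is a [2+2] cycloaddition of a ketene with a carbonyl compound to a beta-lactone.

One atom separates the two drawings: the fluoro member has a fluorine on C2 and the bromo member has a bromine there. Nothing else differs. Each reaction starts from two molecules. One is a ketene, in which C1 is double-bonded to its oxygen and also to C2, while C2 carries a hydrogen and the halogen. The other is an aldehyde, in both members the same one: C6 is double-bonded to O9 and carries a hydrogen and a tert-butyl group. Two bonds form, C2-C6 and C1-O9. No pair of atoms comes apart completely. C2-C1 drops to a single bond, and C6-O9 drops to a single bond. The changed group sits directly on a reacting atom: C2 is one end of the new C2-C6 bond. The products are beta-lactones, each with a four-membered ring of C1, C2, C6 and O9. In that ring, C1 keeps its oxygen outside the ring as a carbonyl group, C2 bears the fluorine or the bromine, and C6 bears the tert-butyl group.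

Which barrier is the lower is said only for gaps over 1.0 kcal/mol; one set of geometries, from B3LYP-D3(BJ)/def2-SVP, serves both levels; the barriers are told in electronic energy, in the gas phase; a barrier means, for both members, the height above the separated molecules.

The barriers at M06-2X/def2-TZVP are 14.0 kcal/mol for the fluoro member and 26.1 kcal/mol for the bromo member; the fluoro member's is the lower by 12.1 kcal/mol.

At ωB97M-V/def2-TZVP the calculation gives 13.1 kcal/mol for the fluoro member and 25.4 kcal/mol for the bromo member: the fluoro member has the lower one, by 12.3 kcal/mol.

The barriers move by -0.9 kcal/mol for the fluoro member and by -0.7 kcal/mol for the bromo member between M06-2X/def2-TZVP and ωB97M-V/def2-TZVP; the gap, the bromo member's barrier less the fluoro member's, goes from +12.1 kcal/mol to +12.3 kcal/mol: a move of 0.2 kcal/mol.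

Over 461 counted pairs, made of 357 reactions of this class, the median size of a barrier's move is 1.0 kcal/mol, that of a gap's move 0.2 kcal/mol; 0.6 kcal/mol or less holds for eight of ten gaps; where the gap is called at M06-2X/def2-TZVP, in 335 pairs, the order holds at ωB97M-V/def2-TZVP in 322, turns in none and is too close to call in 13; the count holds this pair too.

As for a further pair of this class, the gap at M06-2X/def2-TZVP carries over to ωB97M-V/def2-TZVP as it is, within 0.6 kcal/mol in eight cases of ten; the barriers themselves move at least twice as far: 1.0 kcal/mol in the median against 0.2 kcal/mol; these numbers are on the change of level alone, not on how true either level is.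

The gap of this pair moves by 0.2 kcal/mol, which lies within the 0.6 kcal/mol of eight in ten; the pair's order holds: the fluoro member has the lower barrier at M06-2X/def2-TZVP and at ωB97M-V/def2-TZVP.

How often such an estimate holds was counted on some computed cases of the class; for further cases it may hold less often.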